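`C/[N+:3]([O-:9])=[CH:7]/c1cccc(C#N)c1.N#C[C:4]#[C:2]C#N`

Five atoms, N3, O9, C2, C4 and C7, make up the ring of reacting atoms at the saddle point of `C/[N+:3]([O-:9])=[CH:7]/c1cccc(C#N)c1.N#C[C:4]#[C:2]C#N>>C[N:3]1[O:9][C:2](C#N)=[C:4](C#N)[C@@H:7]1c1cccc(C#N)c1`. The step drawn here, read from left to right, is a 1,3-dipolar cycloaddition of a nitrone to an alkyne.

The nitrone `C/[N+:3]([O-:9])=[CH:7]/c1cccc(C#N)c1` supplies three of these atoms, with N3 standing between O9 and C7. N3 carries the formal positive charge and a methyl group. O9 carries the formal negative charge and is bonded to N3 alone. C7 is joined to N3 by a double bond and bears one hydrogen and a phenyl ring, and that ring has a cyano group in the meta position relative to C7. The alkyne `N#C[C:4]#[C:2]C#N` supplies the other two atoms, C4 and C2, which are joined by a triple bond. Each of these two carbons bears a cyano group directly, which makes the molecule an unbranched chain of four carbons capped by a nitrogen at each end. As drawn, the alkyne is symmetrical, so C2 and C4 differ by their labels alone in this reactant.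

Two bonds form in this step. C7-C4 joins the carbon end of the nitrone to one alkyne carbon, and O9-C2 joins its oxygen end to the other alkyne carbon. C7-N3 drops to a single bond, and C4-C2 goes from a triple bond to a double bond. N3-O9 is drawn as a single bond on both sides of the arrow.

The product `C[N:3]1[O:9][C:2](C#N)=[C:4](C#N)[C@@H:7]1c1cccc(C#N)c1` contains a five-membered ring in which N3 is bonded to O9, O9 to C2, C2 to C4 by the double bond, C4 to C7, and C7 back to N3. The formal charges of the nitrone are absent from this drawing. The methyl group remains on N3, and C2 and C4 each keep their cyano group. C7 now bears four different substituents: hydrogen, N3, C4 and the cyano-substituted phenyl ring. It is drawn as a stereocentre with one configuration. All three cyano groups of the reactants remain in the product.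

Energies are electronic, at B3LYP-D3(BJ)/def2-SVP in the gas phase, counted from the complex of the two partners; how far a bond has come means the share made of its change in Wiberg bond order between the path's two ends. The barrier comes to 14.0 kcal/mol, the reaction energy to -31.9 kcal/mol. The saddle point has C7-C4 at 2.26 Å (bond order 0.29) and O9-C2 at 1.92 Å (bond order 0.41). The 223 steps of its class, computed alike, have a median of 31% for how far the two forming bonds have come at the saddle point, and eight of ten lie between 28% and 33%; here it is 33% on the mean: this step lies at the upper edge of that span. Of these steps the half with a reaction energy of -43.3 kcal/mol or under has its saddle points at a median of 29%, the other half at 32%: in this class the bonds have come less far at the saddle points of the more downhill steps; this step is of the less downhill half. Its class beside two others computed alike, in the order of their median reaction energies; each gives that median and the median of how far the bonds have come at the saddle points: this step's own class, 223 steps: -43.3 kcal/mol, 31%; 174 steps of the kind a 6 pi electrocyclic ring closure: -22.7 kcal/mol, 40%; 210 steps of the kind a Diels-Alder reaction of an azine with an alkene: -7.0 kcal/mol, 42%. At the more reliable ωB97M-V/def2-TZVP the median reaction energy for the Diels-Alder reaction of an azine with an alkene would be about -13 kcal/mol in place of -7.0 kcal/mol.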